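Question: for the rearrangement `CO[C:8]([O:2][C@H:4](C(F)F)[CH:6]=[CH2:9])=[CH2:7]>>CO[C:8](=[O:2])[CH2:7][CH2:9]/[CH:6]=[CH:4]/C(F)F`, how high is the barrier, and by how much does that number differ from one level of theory to another?

Answer. One bond has to be made and one has to be broken: C7-C9 forms, and O2-C4 breaks. The reactant `CO[C:8]([O:2][C@H:4](C(F)F)[CH:6]=[CH2:9])=[CH2:7]` carries two terminal methylene carbons, C7 and C9. C7 is doubly bonded to C8, which also bears the methoxy group and O2. O2 is bonded to C4, the carbon that holds the difluoromethyl group and the vinyl group made of C6 and C9. The other four bonds along this chain change their order. C8-O2 rises to a double bond, and C4-C6 rises to a double bond. C7-C8 drops to a single bond, and C6-C9 drops to a single bond. The product is the methyl ester `CO[C:8](=[O:2])[CH2:7][CH2:9]/[CH:6]=[CH:4]/C(F)F`. At the saddle point the reacting atoms form a ring of six atoms in a chair shape.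

The saddle point and the minima on both sides were optimised at B3LYP-D3(BJ)/def2-SVP in the gas phase; every other level enters as a single point on those structures. How high is the climb at the geometry's own level, and what does each other level make of it? On conventions, what follows is electronic energy at B3LYP-D3(BJ)/def2-SVP in the gas phase wherever nothing else is named, with each barrier counted from the reactant at its lowest located minimum. For the chair saddle point the calculation finds a barrier in electronic energy above the reactant at its lowest located minimum at B3LYP-D3(BJ)/def2-SVP in the gas phase that comes to 19.3 kcal/mol. The step ends with a -37.4 kcal/mol reaction energy in electronic energy between the separate, relaxed molecules of the two sides at B3LYP-D3(BJ)/def2-SVP in the gas phase.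

Now the other levels, one name after another. As a start, going from B3LYP-D3(BJ)/def2-SVP to B3LYP/6-31G(d)//B3LYP-D3(BJ)/def2-SVP, in electronic energy in the gas phase, moves the barrier, counted from the reactant at its lowest located minimum, by 0.0 kcal/mol, which counts as about the same. Next, going from B3LYP-D3(BJ)/def2-SVP to PBE0-D3(BJ)/def2-SVP//B3LYP-D3(BJ)/def2-SVP, in electronic energy in the gas phase, raises the barrier, counted from the reactant at its lowest located minimum, by 2.4 kcal/mol. Then, going from B3LYP-D3(BJ)/def2-SVP to M06-2X/6-311+G(d,p)//B3LYP-D3(BJ)/def2-SVP, in electronic energy in the gas phase, raises the barrier, counted from the reactant at its lowest located minimum, by 4.9 kcal/mol. Two levels with a triple-zeta basis set remain. For one of them, going from B3LYP-D3(BJ)/def2-SVP to ωB97X-D/def2-TZVP//B3LYP-D3(BJ)/def2-SVP, in electronic energy in the gas phase, raises the barrier, counted from the reactant at its lowest located minimum, by 4.4 kcal/mol. For the other, going from B3LYP-D3(BJ)/def2-SVP to ωB97M-V/def2-TZVP//B3LYP-D3(BJ)/def2-SVP, in electronic energy in the gas phase, raises the barrier, counted from the reactant at its lowest located minimum, by 4.6 kcal/mol.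

What does the reaction energy come to at these two? The single points return a -38.7 kcal/mol reaction energy in electronic energy between the separate, relaxed molecules of the two sides at ωB97X-D/def2-TZVP//B3LYP-D3(BJ)/def2-SVP in the gas phase and a -37.2 kcal/mol reaction energy in electronic energy between the separate, relaxed molecules of the two sides at ωB97M-V/def2-TZVP//B3LYP-D3(BJ)/def2-SVP in the gas phase.

The full answer to the question, level by level, is this: the barrier in electronic energy above the reactant at its lowest located minimum in the gas phase, always with the saddle point and the minima on both sides as optimised at B3LYP-D3(BJ)/def2-SVP, comes to 19.3 kcal/mol at B3LYP-D3(BJ)/def2-SVP, 19.3 kcal/mol at B3LYP/6-31G(d), 24.2 kcal/mol at M06-2X/6-311+G(d,p), 21.7 kcal/mol at PBE0-D3(BJ)/def2-SVP, 23.9 kcal/mol at ωB97M-V/def2-TZVP and 23.7 kcal/mol at ωB97X-D/def2-TZVP.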